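Let us look at what sits on the atoms that react. In `C[C:7](O)=[O:2]` we have C7 carrying a methyl group and a hydroxyl group, with a double bond to O2. In `C[C:8]#[C:3]N` we have a triple bond between C3 and C8; C3 carries the amino group and C8 carries a methyl group.

These two molecules can join in two ways, and we draw both. Channel 1 is `C[C:7](O)=[O:2].C[C:8]#[C:3]N>>C[C:8]1=[C:3](N)[C:7](C)(O)[O:2]1`: C7-C3 forms and O2-C8 forms. Channel 2 is `C[C:7](O)=[O:2].C[C:8]#[C:3]N>>C[C:8]1=[C:3](N)[O:2][C:7]1(C)O`: C7-C8 forms and O2-C3 forms. On both sides of the fork C7-O2 drops to a single bond, and C3-C8 goes from triple to double. Each product is one molecule with a four-membered ring holding one oxygen and three carbons. The pairing is the whole difference. In the product of channel 1, O2 is bonded to C8, the carbon with the methyl group. In the product of channel 2, O2 is bonded to C3, the carbon with the amino group.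

We have a blind forecast to put beside these drawings. The forecaster reasoned that the lone pair of the amino group would push electron density along the triple bond onto C8. It reasoned that C8 would then be the nucleophilic end and that C3 would be the electron-poor end. The forecaster expected C7 to be the electrophilic site of the acid and O2 the nucleophilic one. The forecaster judged that channel 2 would match these roles, with C8 bonding to C7 and O2 closing onto C3. The forecaster thought that channel 1 would pair nucleophile with nucleophile and electron-poor carbon with electron-poor carbon. It argued that the developing charges would sit on the wrong atoms there. The forecaster expected that channel 2 would have the lower barrier by a clear margin.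

What follows is electronic energy at B3LYP-D3/TZVP in the gas phase wherever nothing else is named, with each barrier counted from the separate reactants, each as the data set optimised it on its own. The energies are the RGD1 data set's own, at B3LYP-D3/TZVP; the set assigned each saddle point to its reaction with a trained classifier and reports no path followed from any of them at a DFT level; bond orders and charges are ours, at B3LYP-D3(BJ)/def2-SVP on the data set's geometries. The blind forecast that channel 2 would have the lower barrier holds: the barrier in electronic energy at B3LYP-D3/TZVP in the gas phase (above the separate reactants, each as the data set optimised it on its own) on channel 2, 40.6 kcal/mol, is lower than that on channel 1, 48.4 kcal/mol. On the gap between the two channels, the blind forecast of 9.0 kcal/mol for the gap by which channel 2 would lie below the other, both barriers taken in electronic energy at B3LYP-D3/TZVP in the gas phase (above the separate reactants, each as the data set optimised it on its own), came out 1.2 kcal/mol too large, which counts as a hit.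

Next we draw the two saddle points, each with C7, O2, C3 and C8 in a ring of four atoms. By bond order is meant the Wiberg bond order in the IAO basis, at B3LYP-D3(BJ)/def2-SVP on the data set's geometries. For channel 1 the optimised structure has lengths of 1.81 Å for C7-C3 and 2.11 Å for O2-C8 at the transition state of channel 1. How far has each new bond come? C7-C3 stands at 53% of its change in bond order, and O2-C8 stands at 23% of its change in bond order.

We move across the board. Channel 2 shows lengths of 1.67 Å for C7-C8 and 2.26 Å for O2-C3 at the transition state of channel 2. We ask the same question of this pair. C7-C8 stands at 70% of its change in bond order, and O2-C3 stands at 11% of its change in bond order.

Back to the energies for a moment: the barrier in electronic energy at B3LYP-D3/TZVP in the gas phase (above the separate reactants, each as the data set optimised it on its own) of channel 2 lies 7.8 kcal/mol below that of channel 1. No winner is named among these channels: the data set holds further channels from this reactant that are not told here.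

What tells the two saddle points apart? We can look inside each one at its two new bonds. C7-C3 is further along than O2-C8 at the transition state of channel 1, and at the transition state of channel 2, C7-C8 is further along than O2-C3. On where each saddle point stands between its two sides, the transition state of channel 1 is early, and the transition state of channel 2 is central. For the two products, the reaction energy in electronic energy at B3LYP-D3/TZVP in the gas phase (between the molecules of the two sides, each as the data set optimised it on its own) on channel 1, -1.5 kcal/mol, is higher than that on channel 2, -7.0 kcal/mol.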